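`Fc1ccc([CH2:7]/[CH:9]=[CH:11]\[CH:10]=[CH:8]/[CH:3]=[CH2:5])cc1>>Fc1ccc(/[CH:7]=[CH:9]/[CH:11]=[CH:10]\[CH:8]=[CH:3]/[CH3:5])cc1`

`FC(F)[CH2:7]/[CH:9]=[CH:11]\[CH:10]=[CH:8]/[CH:3]=[CH2:5]>>FC(F)/[CH:7]=[CH:9]/[CH:11]=[CH:10]\[CH:8]=[CH:3]/[CH3:5]`

The pair shown is made of two reactions of a single class: from left to right as drawn, a [1,7]-sigmatropic hydrogen shift each time.

Same in the 4-fluorophenyl member and the difluoromethyl member: an open chain of seven carbons, in the order C7, C9, C11, C10, C8, C3, C5. On the left-hand side, C7 is a saturated carbon carrying H7 and the varied group, and the chain has three double bonds, C9-C11, C10-C8 and C3-C5, with C5 a methylene end. On the right-hand side, C5 is a methyl end carrying the former H7, and the varied group stands on a double-bonded C7. In both members, H7-C5 forms and H7-C7 breaks. C7-C9, C11-C10 and C8-C3 each rise to a double bond. C9-C11, C10-C8 and C3-C5 each drop to a single bond. The one changed group is the substituent on C7: a 4-fluorophenyl group in the 4-fluorophenyl member, a difluoromethyl group in the difluoromethyl member. On both sides it sits directly on C7, an atom whose bonds change, at the opposite end of the chain from C5. In the 4-fluorophenyl group, fluorine stands para to the ring carbon bonded to C7; in the difluoromethyl group, both fluorines stand on the carbon bonded to C7.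

The reaction energies compared are electronic ones, for the gas phase; one definition serves both members: right-hand side less left-hand side, taken between the reactant and the product, each at its lowest located minimum; reaction energies are ranked with their signs, the more negative being the lower, and not ranked at 1.0 kcal/mol or less apart; the four numbers rest on the structures optimised at B3LYP-D3(BJ)/def2-SVP. For the reaction energy at B3LYP-D3(BJ)/def2-SVP the calculation returns -7.8 kcal/mol for the 4-fluorophenyl member and -0.8 kcal/mol for the difluoromethyl member; the difference comes to 7.0 kcal/mol, and the lower value belongs to the 4-fluorophenyl member. At ωB97M-V/def2-TZVP, -4.7 kcal/mol is computed as the reaction energy of the 4-fluorophenyl member, -0.6 kcal/mol as that of the difluoromethyl member: the 4-fluorophenyl member is lower in reaction energy by 4.1 kcal/mol. The difference, the difluoromethyl member's reaction energy less the 4-fluorophenyl member's, is what a formal exchange would cost or give: the difluoromethyl member's reaction forwards together with the 4-fluorophenyl member's backwards. The shifts from B3LYP-D3(BJ)/def2-SVP to ωB97M-V/def2-TZVP are +3.1 kcal/mol (the 4-fluorophenyl member) and +0.2 kcal/mol (the difluoromethyl member): the difference goes from +7.0 kcal/mol to +4.1 kcal/mol, a change of 2.9 kcal/mol. From 66 reactions of this class 164 pairs were formed and counted: one reaction energy shifts by 0.7 kcal/mol and a pair's difference by 1.2 kcal/mol (median sizes); in eight pairs out of ten the difference changes by 2.3 kcal/mol at most; a lower member can be named at B3LYP-D3(BJ)/def2-SVP in 96 pairs: at ωB97M-V/def2-TZVP the same member is lower in 80, the other in none, and the call is too close in 16; that count includes this pair. Looking ahead to the next pair of this class, take the difference at ωB97M-V/def2-TZVP to be its value at B3LYP-D3(BJ)/def2-SVP: within 2.3 kcal/mol of that value eight times out of ten; the ranking is kept in 80 of 96 ranked pairs; here the difference is no steadier than a single reaction energy, whose median shift is 0.7 kcal/mol against 1.2 kcal/mol; what is measured is the change of level, not the error of either level. Held against that rule, this pair's difference changes by 2.9 kcal/mol, outside the rule's 2.3 kcal/mol; at B3LYP-D3(BJ)/def2-SVP as at ωB97M-V/def2-TZVP, the lower reaction energy belongs to the 4-fluorophenyl member.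

How often such an estimate holds was counted on some computed cases of the class; for further cases it may hold less often.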